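The methyl member: `C[C:3](=[O:5])[C:8](C(F)(F)F)=[C:7]=[O:1].C[C:6]#[CH:4]>>C[c:3]1[o:5][c:6](C)[cH:4][c:7](=[O:1])[c:8]1C(F)(F)F`. The methoxy member: `C[C:3](=[O:5])[C:8](C(F)(F)F)=[C:7]=[O:1].CO[C:6]#[CH:4]>>CO[c:6]1[o:5][c:3](C)[c:8](C(F)(F)F)[c:7](=[O:1])[cH:4]1`. Each of the two reactions drawn here, read from left to right, is a [4+2] cycloaddition of an alpha-oxoketene with an alkyne to a 4H-pyran-4-one.

One thing differs between the two drawings: C6 of the alkyne carries a methyl group in the methyl member and a methoxy group in the methoxy member. Everything else is identical, so I'll go through the atoms once for both. The alpha-oxoketene has its ketene unit in the chain O1, C7, C8, with C7 double-bonded to both neighbours. C8 bears a trifluoromethyl group and is also bonded to C3, the carbonyl carbon of an acetyl group, whose oxygen is O5. The alkyne is terminal: C4 carries a hydrogen, and its triple bond runs to C6. Two bonds form, O5-C6 and C7-C4, and no bond is drawn as breaking. Within the old skeleton, C3-C8 rises to a double bond, O5-C3 drops to a single bond, C8-C7 drops to a single bond, and C6-C4 goes from triple to double. Note for later: the changed group sits directly on C6, an atom that gains a bond. Each product is a six-membered ring with one ring oxygen. In it, O5 links C3 and C6, and C7 is the ring carbonyl carbon bearing O1.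

Both members' barriers are counted from the separated molecules; the kind of energy and the level stay the same throughout: electronic energy, at B3LYP-D3(BJ)/def2-SVP; no lower barrier is named where the two lie within 1.0 kcal/mol; no structure is optimised anew in the solvent model: the geometries are the gas-phase ones. In the gas phase, the methyl member has a barrier of 12.0 kcal/mol and the methoxy member one of 2.9 kcal/mol; between the two lies a gap of 9.1 kcal/mol, the methoxy member being the lower. The methyl member's barrier stands at 12.7 kcal/mol and the methoxy member's at 4.0 kcal/mol in a conductor-like polarizable continuum model of toluene: the methoxy member has the lower barrier, by 8.7 kcal/mol. Going from the gas phase to the conductor-like model of toluene, the barrier of the methyl member moves by +0.7 kcal/mol, that of the methoxy member by +1.1 kcal/mol; with its sign, as the methoxy member's barrier less the methyl member's, the gap reads -9.1 kcal/mol and then -8.7 kcal/mol: a move of 0.4 kcal/mol. For the 299 pairs counted in this class, which 216 reactions make up, a single barrier moves by a median of 1.4 kcal/mol, the gap of a pair by a median of 0.2 kcal/mol, signs left aside; eight of ten gaps stay within 0.4 kcal/mol; the order that is called in the gas phase, in 196 pairs, stands in the conductor-like model of toluene in 181, is turned round in none and is too close to call in 15; this pair is among those counted. For a further pair of this class, the gap in the gas phase carries over to the conductor-like model of toluene as it is, within 0.4 kcal/mol in eight cases of ten; a single barrier is another matter: its median move, 1.4 kcal/mol, is at least twice the gap's, 0.2 kcal/mol; these numbers leave aside how near the continuum model comes to the truth. This pair's own move of the gap, 0.4 kcal/mol, lies within the 0.4 kcal/mol that covers eight cases of ten; the methoxy member has the lower barrier in the gas phase and in the conductor-like model of toluene alike: the order holds.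

How often such an estimate holds was counted on some computed cases of the class; for further cases it may hold less often.

Outside that comparison, on the same geometries, the more reliable ωB97M-V/def2-TZVP gives gas-phase barriers of 19.1 kcal/mol for the methyl member and 9.4 kcal/mol for the methoxy member.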